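I read the drawing before anything else: `Cl[C:4]([CH:3]=[C:2]=[O:5])=[O:6].C[C:7](CC(F)(F)F)=[O:9]>>C[C@@:7]1(CC(F)(F)F)[O:6][C:4](Cl)=[CH:3][C:2](=[O:5])[O:9]1`. C4 carries a chlorine and the double-bonded O6. C3 bears one hydrogen and links C4 to C2, the ketene carbon, which carries O5. In the other partner, C7 carries a methyl group, a trifluoroethyl group and O9.

The step drawn here, read from left to right, is a [4+2] cycloaddition of an alpha-oxoketene with a carbonyl compound to a 1,3-dioxin-4-one.

I count what must happen. Two bonds form: O6-C7 and C2-O9. The ring in the drawn product has six atoms. C7-O9 drops to a single bond. O6-C4 drops to a single bond too. C4-C3 rises to a double bond, and C3-C2 drops to a single bond. The chlorine stays on C4.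

The forecaster reasoned that the acid chloride group on C4 would make C2 the most electrophilic site. The forecaster reasoned that O9 would be the natural nucleophile. The forecaster expected O9 to reach C2 first, and it reasoned that O6-C7 would close mostly on the way down. The transition state should sit in a middling position, neither reactant-like nor product-like. The forecaster expected one stage, a smooth descent into the ring with no resting zwitterion. The forecaster reasoned that the lone pair of O6 could engage C7 without a large reorganisation, and that the electron-poor ketone and the chlorine on the ketene would help the barrier as well.

Now I turn to the calculation. The level is B3LYP-D3(BJ)/def2-SVP in the gas phase and the energies are given in electronic energy, unless something else is named; a barrier is counted from the complex of the two partners. I also fix my measure for the bonds: the bond orders are of Wiberg's kind, in the IAO basis.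

I start with O6-C7 and C2-O9. 26% into the stretch of the path in which the bonds change, the electronic energy at B3LYP-D3(BJ)/def2-SVP in the gas phase stands at 5.8 kcal/mol above the complex of the two partners; O6-C7 is 2.43 Å long (bond order 0.04), C2-O9 is 2.12 Å long (0.18).

Where does the transition state lie? The transition state comes at 57% of the stretch of the path in which the bonds change. At the transition state, O6-C7 is less advanced than C2-O9. The blind forecast that the transition state would be central does not hold: the two forming bonds have made 33% of their change in bond order at the transition state, on average: by that measure (under 40% early, over 60% late) it is early; where it lies on the way, in per cent of the stretch, is another measure.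

How high is that saddle point? The calculation gives a barrier of 11.0 kcal/mol in electronic energy above the complex of the two partners at ωB97M-V/def2-TZVP//B3LYP-D3(BJ)/def2-SVP in the gas phase. The path's own figure is a barrier of 7.9 kcal/mol in electronic energy above the complex of the two partners at B3LYP-D3(BJ)/def2-SVP in the gas phase. The blind forecast of 14.0 kcal/mol for the barrier in electronic energy above the complex of the two partners at B3LYP-D3(BJ)/def2-SVP in the gas phase was 6.1 kcal/mol too high.

Do the two new bonds change together or one after the other? The blind forecast that C2-O9 would change before O6-C7 along the path has the numbers leaning in its favour: they put C2-O9 ahead, though not by enough on every measure for a firm call. I check each bond on its own. C2-O9 is half changed at 60% of the stretch of the path in which the bonds change. O6-C7 is half changed at 76% of that stretch.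

The shape of the whole path comes next. The blind forecast that the path would run in one stage holds: the path runs in one stage.

I go back to O6-C7 and C2-O9 once more. 98% into the stretch of the path in which the bonds change, the electronic energy at B3LYP-D3(BJ)/def2-SVP in the gas phase stands at 4.5 kcal/mol below the complex of the two partners; O6-C7 is 1.53 Å long (bond order 0.80), C2-O9 is 1.41 Å long (0.92). The point at 98% of that stretch is not the path's end: its energy stands 5.1 kcal/mol above the minimum at the product end of the path. The step comes out with a -9.6 kcal/mol reaction energy in electronic energy between the minima at the two ends of the path at B3LYP-D3(BJ)/def2-SVP in the gas phase.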